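`CC/[CH:7]=[N+:6](/C)[CH2-:3].OC[C:4]#[CH:9]>>CC[C@@H:7]1[N:6](C)[CH2:3][C:4](CO)=[CH:9]1`

`C/[N+:6]([CH2-:3])=[CH:7]/[C:5](C)=O.OC[C:4]#[CH:9]>>C[N:6]1[CH2:3][C:4](CO)=[CH:9][C@H:7]1[C:5](C)=O`

The two reactions shown share their class: either one, taken from left to right as drawn, is a 1,3-dipolar cycloaddition of an azomethine ylide to an alkyne.

The one change between the two structures is the group on C7: an ethyl group in the ethyl member, and in the acetyl member an acetyl group, joined to C7 through its carbonyl carbon C5. On the left-hand side of each reaction stand two molecules. One is the azomethine ylide, in which C7 is doubly bonded to N6, N6 carries a methyl group and the positive charge, and C3 is the methylene carbon with the negative charge, bonded to N6. The other is the alkyne, whose triple bond joins the terminal carbon C9 to C4, and C4 carries a hydroxymethyl group. On the right-hand side of each stands one molecule, a five-membered ring of C7, N6, C3, C4 and C9 with no formal charges. Two bonds are new there, C7-C9 and C3-C4. No bond is gone between any two atoms: the triple bond C9-C4 is drawn as a double bond, and the double bond between C7 and N6 is drawn as a single bond. The changed group sits directly on C7, one of the atoms whose bonds change, on the left-hand side and on the right-hand side alike.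

The same structures, those optimised at B3LYP-D3(BJ)/def2-SVP, are used at both levels; lower means further towards the negative; at 1.0 kcal/mol or less apart, two reaction energies are too close to call; gas phase and electronic energy are common to the four reaction energies; right-hand side less left-hand side, taken between the separate, relaxed molecules of the two sides: that is either member's reaction energy.

For the reaction energy at M06-2X/def2-TZVP the calculation returns -82.5 kcal/mol for the ethyl member and -67.8 kcal/mol for the acetyl member; the difference comes to 14.7 kcal/mol, and the lower value belongs to the ethyl member.

Taken at ωB97M-V/def2-TZVP, the reaction energy is -87.6 kcal/mol in the ethyl member's case and -72.7 kcal/mol in the acetyl member's: the ethyl member is lower in reaction energy by 14.9 kcal/mol.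

The acetyl member's reaction energy less the ethyl member's equals the energy of an exchange on paper, in which the acetyl member's reaction runs forwards and the ethyl member's backwards.

On going from M06-2X/def2-TZVP to ωB97M-V/def2-TZVP the reaction energy of the ethyl member shifts by -5.1 kcal/mol, the one of the acetyl member by -4.9 kcal/mol; that takes the difference from +14.7 kcal/mol to +14.9 kcal/mol: a change of 0.2 kcal/mol.

The count for this class covers 545 pairs built from 374 reactions: 0.3 kcal/mol is the median size of a difference's change, 5.4 kcal/mol that of a reaction energy's shift; in eight pairs out of ten the change is 0.9 kcal/mol or less; for the 467 pairs that can be ranked at M06-2X/def2-TZVP, the ranking at ωB97M-V/def2-TZVP is the same in 461, reversed in none and too close to call in 6; that count includes this pair.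

For a pair of the class that was not counted, the difference at M06-2X/def2-TZVP serves as the estimate at ωB97M-V/def2-TZVP, to within 0.9 kcal/mol eight times out of ten; in 461 of the 467 ranked pairs the lower member stays the same; the 0.3 kcal/mol of a difference compares with 5.4 kcal/mol for a reaction energy on its own: at least double; agreement between the two settings is counted; the accuracy of either level is a separate matter.

For this pair the rule is off by 0.2 kcal/mol, a miss within the 0.9 kcal/mol that covers eight pairs in ten; at M06-2X/def2-TZVP as at ωB97M-V/def2-TZVP, the lower reaction energy belongs to the ethyl member.

How often such an estimate holds was counted on some computed cases of the class; for further cases it may hold less often.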